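The bonds to be made and broken are read from the labels in `C[N-:1][N+:5]#[C:9]C(F)(F)F.CC(=O)[C:7]#[CH:4]>>CC(=O)[c:7]1[c:9](C(F)(F)F)[n:5][n:1](C)[cH:4]1`. Two bonds form, C9-C7 and N1-C4, and no bond breaks outright. The triple bond C9-N5 drops to a double bond, and the triple bond C7-C4 drops to a double bond, all in the same step.

Which atoms does each molecule bring? The chain of `C[N-:1][N+:5]#[C:9]C(F)(F)F` runs from the methyl group on N1 through N5 to C9, which bears the trifluoromethyl group. As drawn, N1 carries the negative formal charge and N5 the positive one, and N5 is joined to C9 by a triple bond. The other molecule, `[CH:4]#[C:7]C(C)=O`, has a carbon-carbon triple bond between C7 and C4: C7 bears the acetyl group, and C4 bears a hydrogen atom.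

Which end meets which? The labels pair C9 with C7 and N1 with C4. The three atoms N1, N5 and C9 form a unit with N1 at one end and C9 at the other, and C7 and C4 are the two ends of the triple bond. So each end of one unit is joined to an end of the other.

What does the product look like? A ring of five atoms closes, running N1, N5, C9, C7, C4 and back to N1. The ring of `CC(=O)[c:7]1[cH:4][n:1](C)[n:5][c:9]1C(F)(F)F` carries the methyl group on N1, the trifluoromethyl group on C9 and the acetyl group on C7, and C4 keeps its hydrogen atom. The groups on C9 and C7 stand on neighbouring ring atoms, and N5 carries no substituent.

What stands between the two ends of the path? Both new bonds belong to the same step, and at the saddle point the reacting atoms form a ring of five atoms.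

Each number in a solvent rests on single points at the gas-phase geometries, in electronic energy at B3LYP-D3(BJ)/def2-SVP, and is set against the gas phase; the barrier is counted from the complex of the two partners; up to 0.5 kcal/mol counts as about the same. For this step the calculation finds a barrier of 9.5 kcal/mol in the gas phase.

The conductor-like model lowers the barrier by 1.4 kcal/mol in acetonitrile and lowers it by 0.7 kcal/mol in toluene. SMD lowers the barrier by 1.7 kcal/mol in acetonitrile and lowers it by 1.1 kcal/mol in toluene. Which of the two continuum models is used, the conductor-like one or SMD, moves the barrier by no more than 0.5 kcal/mol for either solvent.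

Charges are IAO charges. The labelled atoms are N1, N5 and C9 of the chain and C7 and C4 of the carbon-carbon triple bond, with N5-N1 as the link between the two nitrogens; at these atoms C9-C7 and N1-C4 form, and C9-N5 and C7-C4 each drop to a double bond. The labelled atoms bear 0.16 e less charge, whatever its sign, at the transition state than at the reactant end of the path. In every 100 steps computed alike whose labelled atoms bear over 0.10 e less charge, signs aside, at the transition state, acetonitrile in the conductor-like model lowers the barrier in 31, raises it in 33 and leaves it about the same in 36: this step belongs to the 31 with the lower barrier; in SMD acetonitrile lowers this step's barrier.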